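`C[C:1](CCC#N)([CH3:5])[N+:9](C)(C)[O-:8]`

Both reactions share one reacting core. A carbon, C1, carries two methyl groups, a side chain and the nitrogen N9. N9 bears two methyl groups of its own and the oxygen O8, with a formal positive charge on N9 and a formal negative charge on O8. The cyanomethyl member is drawn as `C[C:1](CCC#N)([CH3:5])[N+:9](C)(C)[O-:8]>>C[C:1](CCC#N)=[CH2:5].C[N:9](C)[OH:8]`, the cyclopropyl member as `C[C:1](CC1CC1)([CH3:5])[N+:9](C)(C)[O-:8]>>C[C:1](CC1CC1)=[CH2:5].C[N:9](C)[OH:8]`. In each, O8 takes H5 from the methyl carbon C5 in the same step: H5-O8 forms, H5-C5 and C1-N9 break, and C1-C5 gains double-bond character.

The one change lies in the side chain. C1 is joined to a methylene carbon, and that methylene carries a cyanomethyl group in one reaction and a cyclopropyl group in the other. The varied group stands next to C1, on no atom that gains or loses a bond. What does a change at this position do to the barrier? Does it reach the breaking C1-N9 bond, or the hydrogen passing from C5 to O8? And where does each step end?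

Energies need a common footing: unless something else is named, barriers are counted from the reactant at its lowest located minimum and given in electronic energy, in the gas phase, at ωB97M-V/def2-TZVP//B3LYP-D3(BJ)/def2-SVP. In the calculation, going from the cyanomethyl member to the cyclopropyl member lowers the barrier in electronic energy above the reactant at its lowest located minimum at ωB97M-V/def2-TZVP//B3LYP-D3(BJ)/def2-SVP in the gas phase by 1.4 kcal/mol, from 27.6 kcal/mol to 26.2 kcal/mol.

The transition states come next, and progress along each bond is judged from bond orders: bond orders are Wiberg bond orders in the IAO basis, at B3LYP-D3(BJ)/def2-SVP. The inquiry starts with C1-N9, the breaking bond at the carbon beside the change. At the transition state of the cyclopropyl member, C1-N9 is further along than H5-O8, and C1-N9 is further along than H5-C5 at the transition state of the cyclopropyl member. Then comes the hydrogen in transit between C5 and O8. H5-C5 and H5-O8 are about equally far along at the transition state of the cyanomethyl member, and at the transition state of the cyclopropyl member, H5-C5 and H5-O8 are about equally far along.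

Set side by side in the optimised structures, the two members are about the same in the H5-O8 distance, the H5-C5 distance, the C1-N9 distance, the share of its change in bond order that H5-O8 has made, the share of its change in bond order that H5-C5 has made and the share of its change in bond order that C1-N9 has made, all at the transition state. As for the position on the path, the transition state is central in both members.

The step ends in the separated products of each member, and there the reaction energy in electronic energy between the separate, relaxed molecules of the two sides at ωB97M-V/def2-TZVP//B3LYP-D3(BJ)/def2-SVP in the gas phase for the cyclopropyl member, 4.0 kcal/mol, is lower than that for the cyanomethyl member, 5.2 kcal/mol. The method that supplied the geometries has its own pair of barriers: the barrier in electronic energy above the reactant at its lowest located minimum at B3LYP-D3(BJ)/def2-SVP in the gas phase for the cyanomethyl member, 18.0 kcal/mol, is higher than that for the cyclopropyl member, 16.0 kcal/mol.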